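As drawn, the reaction is `COC(=O)C[C:2]#[N+:8][S-:3].CC(=O)O[CH:7]=[CH2:4]>>COC(=O)C[C:2]1=[N:8][S:3][C@H:7](OC(C)=O)[CH2:4]1`. Next to C2 stands a methylene group that carries a methyl ester; on C7 stands the oxygen of an acetate group, and C4 is a methylene end with two hydrogens. The step drawn here, read from left to right, is a 1,3-dipolar cycloaddition of a nitrile sulfide to an alkene.

What is each molecule? The nitrile sulfide is `COC(=O)C[C:2]#[N+:8][S-:3]`. In it, C2 is triply bonded to N8, and N8 is bonded to S3. N8 bears a positive formal charge and S3 a negative one. The three atoms C2, N8 and S3 make up the dipole, with C2 and S3 at its two ends. The alkene is `[CH2:4]=[CH:7]OC(C)=O`, vinyl acetate, whose carbon-carbon double bond joins C7 to C4.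

Which bonds change? Two bonds form, each from one end of the dipole to one alkene carbon. C2-C4 is a new bond between the carbon end of the dipole and the methylene end of the alkene. S3-C7 is a new bond between the sulfur end and the carbon that bears the acetate group. C2-N8 drops from a triple to a double bond, and C4-C7 drops to a single bond. Every atom of both molecules stays in the product.

What is new in the product? `COC(=O)C[C:2]1=[N:8][S:3][C@H:7](OC(C)=O)[CH2:4]1` holds a five-membered ring of C2, N8, S3, C7 and C4. N8 and S3 now carry no formal charge. C2 bears the ester-carrying methylene group outside the ring, C7 bears one hydrogen and the acetate oxygen, and C4 is a ring methylene group.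

The geometries come from B3LYP-D3(BJ)/def2-SVP; the barriers, electronic energies in the gas phase, count from the complex of the two partners. From the separated molecules this step's barrier at B3LYP/def2-SVP reads 11.6 kcal/mol; they first bind to a complex 1.6 kcal/mol below them, and from that complex the barriers here are counted. The depth of the complex is no sharp number here: in a double-zeta basis close partners borrow each other's basis functions, and that lowers both the complex and the transition state by a few kcal/mol against the separated molecules.

This step's barrier is 13.2 kcal/mol at B3LYP/def2-SVP and 11.2 kcal/mol at B3LYP-D3(BJ)/def2-SVP: it moves by -2.0 kcal/mol. In its class, 667 steps computed alike, the same change comes to -2.7 kcal/mol in the median and to between -3.8 kcal/mol and -1.2 kcal/mol in eight of ten: this step lies inside that span. The barrier at B3LYP/def2-SVP with the class's median added came within 1.5 kcal/mol of the barrier at B3LYP-D3(BJ)/def2-SVP in eight of ten or more of these steps: allow for as much on a next step of the class. On this step itself 13.2 kcal/mol with the median added gives 10.5 kcal/mol, 0.7 kcal/mol from the 11.2 kcal/mol at B3LYP-D3(BJ)/def2-SVP: within that allowance; without the median added the miss is 2.0 kcal/mol; this step is one of the 667 steps counted.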